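Read from `C1C[N+:2]([O-:1])=[CH:3]C1.CCC[C:5]#[N:8]>>CCC[C:5]1=[N:8][C@@H:3]2CCC[N:2]2[O:1]1`, the bonds to be made are C3-N8 and O1-C5. As drawn, from left to right, this step is a 1,3-dipolar cycloaddition of a nitrone to a nitrile. The nitrone on the left is a five-membered ring in which N2 and C3 are joined by a double bond and, along the other side of the ring, by a chain of three methylene groups. N2 carries a formal positive charge and bears O1, which carries a formal negative charge; C3 bears one hydrogen. The nitrile on the left is butanenitrile, with a propyl chain on C5 and a triple bond between C5 and N8. On the right stands one neutral bicyclic molecule. Its new five-membered ring runs through O1, N2, C3, N8 and C5, and it shares the bond between N2 and C3 with the saturated five-membered ring of the former nitrone. No pair of bonded atoms is parted: C3-N2 drops to a single bond, and N8-C5 drops to a double bond. The formal charges on N2 and O1 are gone. C3 is bonded to N2, N8, a methylene carbon and hydrogen, and it is a stereocentre, drawn with one definite configuration. C5 is bonded to O1, N8 and the propyl chain. Each reaction energy is taken between the separate, relaxed molecules of the two sides; the comparison is of electronic energies in the gas phase; one set of geometries, optimised at B3LYP-D3(BJ)/def2-SVP, serves both levels. This step's reaction energy is -26.6 kcal/mol at B3LYP-D3(BJ)/def2-SVP and -19.0 kcal/mol at B3LYP-D3(BJ)/def2-TZVP, a shift of +7.6 kcal/mol. In this class, with 67 steps counted, the shift has its median at +7.3 kcal/mol; +6.0 kcal/mol to +8.2 kcal/mol holds eight of ten; among those counted, this step lies inside that span. As to a further step of the class, the class's rule gives that step's reaction energy at B3LYP-D3(BJ)/def2-TZVP as the one at B3LYP-D3(BJ)/def2-SVP plus 7.3 kcal/mol, allowing 1.3 kcal/mol (how far that span reaches from its median); it is the shift's spread that the margin measures: how near either level comes to the true value is another matter. Worked on this step, -26.6 kcal/mol plus 7.3 kcal/mol makes -19.3 kcal/mol, against -19.0 kcal/mol at B3LYP-D3(BJ)/def2-TZVP, a gap of 0.3 kcal/mol, inside the margin.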